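In `Cc1cccc([C:2]#[N+:7][S-:1])c1.[CH2:6]=[CH2:3]>>Cc1cccc([C:2]2=[N:7][S:1][CH2:3][CH2:6]2)c1`, the bonds that have to be made are C2-C6 and S1-C3. As drawn, from left to right, this step is a 1,3-dipolar cycloaddition of a nitrile sulfide to an alkene.

The left side holds two molecules. One is `Cc1cccc([C:2]#[N+:7][S-:1])c1`, the nitrile sulfide, built on a chain of three atoms: C2 and N7 share a triple bond, and S1 stands at the end of the chain. As drawn, N7 carries a formal positive charge and S1 a formal negative charge, while the molecule as a whole is neutral. C2 bears a benzene ring, and that ring has a methyl group meta to C2. The other molecule is `[CH2:6]=[CH2:3]`, ethene, whose two methylene ends are C3 and C6, joined by a double bond. These two ends bear hydrogen alone, two atoms on each, and they are alike as drawn.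

The right side holds one molecule, `Cc1cccc([C:2]2=[N:7][S:1][CH2:3][CH2:6]2)c1`, with a five-membered ring made up of C2, N7, S1, C3 and C6. The new bond C2-C6 joins the nitrile sulfide's carbon to one methylene end, and the new bond S1-C3 joins its sulfur to the other. C2-N7 drops to a double bond. C6-C3 drops to a single bond. Each of these two pairs of atoms stays bonded, and what is lost is one bond order in each. N7 and S1 carry no formal charge in the ring.

Energies, geometries and harmonic frequencies alike come from B3LYP-D3(BJ)/def2-SVP, gas phase; both reaction energies are differences between the separate, relaxed molecules of the two sides, product side less reactant side; in this class two molecules become one. A correction of +4.3 kcal/mol leads from this step's reaction energy of -45.3 kcal/mol in electronic energy to -41.0 kcal/mol with zero-point energy. The correction is a change in zero-point energy, the energy that every vibration keeps even at absolute zero: where two molecules join, part of their translation and rotation turns into new vibrations, which add to the product side's zero-point energy. Whatever the class, over 22,029 computed steps in which two molecules become one, the largest with 28 non-hydrogen atoms, the median correction is +4.5 kcal/mol, four in five from +3.4 kcal/mol to +5.6 kcal/mol; for a similar step of a class not counted here: add 4.5 kcal/mol to its electronic reaction energy; margin 1.1 kcal/mol. That margin comes from the classes counted, most of them cycloadditions, and holds less often outside them. +3.8 kcal/mol is the median correction of 792 counted steps of this one class; four in five of them lie from +3.3 kcal/mol to +4.6 kcal/mol; the step told here stands inside that range. For a further step of the class: add 3.8 kcal/mol to its electronic reaction energy to obtain the one with zero-point energy; margin 0.8 kcal/mol, that range's farthest reach from its median; neither margin says how accurate a reaction energy is at this level: each measures the spread of the correction. The coarser rule, worked on this step, gives -40.8 kcal/mol where the calculation has -41.0 kcal/mol: 0.2 kcal/mol apart, inside the coarser rule's margin of 1.1 kcal/mol. With the class's median instead, -45.3 kcal/mol plus 3.8 kcal/mol makes -41.5 kcal/mol, 0.5 kcal/mol away from the computed -41.0 kcal/mol, inside the class's margin of 0.8 kcal/mol; here the coarser rule comes nearer. On the same geometries the more reliable ωB97M-V/def2-TZVP gives this step an electronic reaction energy of -52.6 kcal/mol.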